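`C[Si](C)(C)C[C@@H:4]1[CH:2]=[CH:5][CH2:3][O:9][S@@:1]1=O>>C[Si](C)(C)C/[CH:4]=[CH:2]/[CH:5]=[CH2:3].O=[S:1]=[O:9]`

`CC(=O)c1ccc([C@H:4]2[CH:2]=[CH:5][CH2:3][O:9][S@:1]2=O)cc1>>CC(=O)c1ccc(/[CH:4]=[CH:2]/[CH:5]=[CH2:3])cc1.O=[S:1]=[O:9]`

As drawn, from left to right, either reaction is a retro-hetero-Diels-Alder loss of sulfur dioxide from a sultine to a diene.

Both molecules share the same core: a ring of six atoms, running S1, C4, C2, C5, C3, O9 and back to S1. S1 bears one further oxygen outside the ring, C2 and C5 are joined by the ring's double bond, and C3 is a methylene carbon. In both reactions two bonds break, C4-S1 and C3-O9, and no bond forms between atoms that were apart. The ring opens at these two places. C4-C2 rises to a double bond, C5-C3 rises to a double bond, C2-C5 drops to a single bond and O9-S1 rises to a double bond.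

The one change between the two reactions is the group on C4, and it sits directly on a reacting atom, the carbon whose bond to sulfur breaks. In the (trimethylsilyl)methyl member, that group is a methylene joined to C4, carrying a silicon atom with three methyl groups. In the 4-acetylphenyl member, it is a benzene ring joined directly to C4, with an acetyl group at the ring position opposite that link.

Two products leave each reaction. One is sulfur dioxide, made of S1, O9 and the oxygen outside the ring. The other is an open-chain diene, running C4, C2, C5, C3, with a trans double bond at C4-C2, the group still on C4, and C3 as a methylene end.

The two barriers have the same kind of zero: the reactant at its lowest located minimum; the barriers are given in electronic energy, all of them at B3LYP-D3(BJ)/def2-SVP; each structure is the one optimised in the gas phase, with the solvent model added by a single-point calculation; two barriers that lie 1.0 kcal/mol or less apart count as too close to call.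

The (trimethylsilyl)methyl member's barrier stands at 19.8 kcal/mol and the 4-acetylphenyl member's at 18.1 kcal/mol in the gas phase; the gap is 1.7 kcal/mol, and the lower barrier is the 4-acetylphenyl member's.

In a conductor-like polarizable continuum model of toluene, the (trimethylsilyl)methyl member has a barrier of 19.6 kcal/mol and the 4-acetylphenyl member one of 17.6 kcal/mol; between the two lies a gap of 2.0 kcal/mol, the 4-acetylphenyl member being the lower.

The barriers move by -0.2 kcal/mol for the (trimethylsilyl)methyl member and by -0.5 kcal/mol for the 4-acetylphenyl member between the gas phase and the conductor-like model of toluene; the gap, the 4-acetylphenyl member's barrier less the (trimethylsilyl)methyl member's, goes from -1.7 kcal/mol to -2.0 kcal/mol: a move of 0.3 kcal/mol.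

For the 240 pairs counted in this class, which 221 reactions make up, the same change of medium moves a barrier by 0.3 kcal/mol in the median and a pair's gap by 0.2 kcal/mol, sizes without sign; eight of ten gaps move by 0.4 kcal/mol or less; of the 117 pairs whose gap is called in the gas phase, the order in the conductor-like model of toluene is the same in 112, the reverse in none and too close to call in 5; this pair is one of those counted.

When a further pair of the class is taken up, the gap in the conductor-like model of toluene is estimated as the gap in the gas phase, plus or minus 0.4 kcal/mol in eight cases of ten; against a gap's 0.2 kcal/mol, a barrier's own median move is 0.3 kcal/mol: more, but not twice as much; these numbers are on the change of medium alone, not on how true the continuum model is.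

Here the gap moves by 0.3 kcal/mol, which is within the allowance of 0.4 kcal/mol; the pair's order holds: the 4-acetylphenyl member has the lower barrier in the gas phase and in the conductor-like model of toluene.

How often such an estimate holds was counted on some computed cases of the class; for further cases it may hold less often.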